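Bonds to make in `C[C:2](c1ccccc1)=[N+:9]=[N-:8].[CH:3]#[CH:1]>>C[C@:2]1(c2ccccc2)[N:9]=[N:8][CH:1]=[CH:3]1`: C2-C3 and N8-C1. The step drawn here, read from left to right, is a 1,3-dipolar cycloaddition of a diazo compound to an alkyne. Nothing breaks outright. C2-N9 drops to a single bond, and C3-C1 drops to a double bond. N9-N8 is drawn as a double bond on both sides of the arrow.

Diazo partner: C2 is the carbon of the diazo group. It carries a methyl group and a phenyl group and has no hydrogen, and its third neighbour is N9. N9 is bonded to C2 and to the terminal N8. N9 bears the formal positive charge and N8 the formal negative charge, leaving the molecule neutral overall. C2, N9 and N8 are the three-atom unit of this partner that takes part in the bond changes. The phenyl ring is attached directly at C2, and its six ring carbons take no part in those changes as drawn.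

Alkyne partner: there are just two carbons, C3 and C1, joined by the triple bond. Each bears one hydrogen and no other substituent. The two ends are alike as drawn, and only the labels tell them apart: C3 bonds to C2, and C1 bonds to N8.

New in the product is a five-membered ring of C2, N9, N8, C1 and C3, with its two nitrogens adjacent. C2 is now a saturated ring carbon with four different neighbours: the methyl group, the phenyl group, N9 and C3. It is drawn as one configuration. N9 and N8 carry no formal charge, and C1 and C3 each bear their hydrogen on a ring double bond.

Barriers from the separated molecules, in electronic energy, in the gas phase, on geometries optimised at B3LYP-D3(BJ)/def2-SVP. -6.3 kcal/mol: by so much this step's barrier moves from B3LYP/def2-SVP, 17.9 kcal/mol, to B3LYP-D3(BJ)/def2-SVP, 11.6 kcal/mol. Its class, 226 steps computed alike, has a median of -7.9 kcal/mol for that change, with eight of ten from -9.7 kcal/mol to -6.2 kcal/mol: this step lies inside that span. In eight of ten or more of these steps the class's median, added to the barrier at B3LYP/def2-SVP, gave the barrier at B3LYP-D3(BJ)/def2-SVP to within 1.8 kcal/mol: on a next step of the class computed alike allow for that much. For this step the sum is 10.0 kcal/mol and the barrier at B3LYP-D3(BJ)/def2-SVP 11.6 kcal/mol: 1.6 kcal/mol apart, within the allowance.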